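Start with what the drawing alone allows. The dimethoxyboryl member runs as `C/[N+:3]([CH2-:7])=[CH:4]/[C:6](C)=O.COB(OC)[C:2]#[CH:10]>>COB(OC)[C:2]1=[CH:10][CH2:7][N:3](C)[C@@H:4]1[C:6](C)=O`, the methoxy member as `C/[N+:3]([CH2-:7])=[CH:4]/[C:6](C)=[O:1].CO[C:2]#[CH:10]>>CO[C:2]1=[CH:10][CH2:7][N:3](C)[C@H:4]1[C:6](C)=[O:1]`. Both members share the partner `[CH2-:7]/[N+:3](C)=[CH:4]\[C:6](C)=[O:1]`: nitrogen N3 carries a methyl group and the methylene end C7, and its other neighbour C4 carries the acetyl group through C6. The alkyne brings C10, which bears hydrogen, and C2, which bears the one group that differs. Two bonds form, C4-C2 and C7-C10. The product of each member holds a five-membered ring. The change sits directly on an atom that gains a bond: a dimethoxyboryl group in one member, a methoxy group in the other.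

What should that change do, before any number is in hand? The forecaster reasoned that the empty orbital on boron would lower the acceptor orbital of the alkyne and would make C10 the electrophilic end. It expected the nucleophilic C7 to attack there, a good match in polarity. It also expected boron to lean toward the acetyl oxygen in the transition state, for an extra stabilizing contact. The forecaster expected the methoxy oxygen to donate its lone pair into the alkyne and to raise that orbital, a mismatch against a nucleophilic partner. It concluded that the boryl alkyne would have the lower barrier, and it guessed the size of the gap.

One convention before any energy: unless something else is named, barriers are counted from the separated molecules and given in electronic energy, in the gas phase, at ωB97M-V/def2-TZVP//B3LYP-D3(BJ)/def2-SVP. The blind forecast that the dimethoxyboryl member would have the lower barrier holds: the barrier in electronic energy above the separated molecules at ωB97M-V/def2-TZVP//B3LYP-D3(BJ)/def2-SVP in the gas phase for the dimethoxyboryl member, 0.4 kcal/mol, is lower than that for the methoxy member, 4.9 kcal/mol. On the size of the gap, the blind forecast of 8.0 kcal/mol for the gap by which the dimethoxyboryl member would lie below the other, both barriers taken in electronic energy above the separated molecules at ωB97M-V/def2-TZVP//B3LYP-D3(BJ)/def2-SVP in the gas phase, came out 3.5 kcal/mol too large.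

A sceptic wants the plain difference as well: the barrier in electronic energy above the separated molecules at ωB97M-V/def2-TZVP//B3LYP-D3(BJ)/def2-SVP in the gas phase of the dimethoxyboryl member lies 4.5 kcal/mol below that of the methoxy member. Does the order hang on the method? The barrier in electronic energy above the separated molecules at B3LYP-D3(BJ)/def2-SVP in the gas phase for the methoxy member, 2.0 kcal/mol, is higher than that for the dimethoxyboryl member, -5.9 kcal/mol.

Next come the bonds at each transition state, and these need a definition: charges are IAO charges and bond orders are Wiberg bond orders in the IAO basis, at B3LYP-D3(BJ)/def2-SVP. C2 bears the group that differs. How far has C4-C2 come in each member? The share of its change in bond order that C4-C2 has made at the transition state of the methoxy member, 21%, is larger than that at the transition state of the dimethoxyboryl member, 13%. And C7-C10, at the other end of the alkyne? The share of its change in bond order that C7-C10 has made at the transition state of the dimethoxyboryl member, 34%, is larger than that at the transition state of the methoxy member, 22%. Which of the two bonds is further along inside each member? At the transition state of the methoxy member, C7-C10 and C4-C2 are about equally far along, and C7-C10 is further along than C4-C2 at the transition state of the dimethoxyboryl member. Where on the path do these points stand? The transition state is early in both members.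

What charge sits on the alkyne carbons at that point? The charge on C2 at the transition state of the methoxy member, 0.12 e, is more positive than that at the transition state of the dimethoxyboryl member, -0.16 e, and the charge on C10 at the transition state of the methoxy member, -0.36 e, is more negative than that at the transition state of the dimethoxyboryl member, -0.21 e. Then the methylene end: the charge on C7 at the transition state of the methoxy member, -0.20 e, and that at the transition state of the dimethoxyboryl member, -0.19 e, are about the same.

Where does each member's step end? The reaction energy in electronic energy between the separate, relaxed molecules of the two sides at ωB97M-V/def2-TZVP//B3LYP-D3(BJ)/def2-SVP in the gas phase for the dimethoxyboryl member, -65.9 kcal/mol, is higher than that for the methoxy member, -79.6 kcal/mol.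

Does the share of change in C7-C10 at the transition state go along with the barrier in this pair?

In this pair the lower barrier in electronic energy above the separated molecules at ωB97M-V/def2-TZVP//B3LYP-D3(BJ)/def2-SVP in the gas phase goes with the larger share of its change in bond order that C7-C10 has made at the transition state.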